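Take the two drawings in front of you and read them group by group. The carbonyl oxide `[O-][O+]=C1CCC1` holds a four-membered ring of carbon atoms. Now add the labels, and you have `C1C[C:3](=[O+:6][O-:1])C1`. C3 is the ring carbon with a methylene group on each side of it in the ring, and you see it joined by a double bond to O6. O6 carries a positive formal charge and is joined to O1, which carries a negative formal charge. The thiol `Clc1ccccc1C[SH:9]` has H9 on S9, and S9 sits on a methylene group. That methylene group stands on a benzene ring, with a chlorine atom on the neighbouring ring carbon.

Here is the whole change as drawn: `C1C[C:3](=[O+:6][O-:1])C1.Clc1ccccc1C[SH:9]>>Clc1ccccc1C[S:9][C:3]1([O:6][OH:1])CCC1`. As drawn, from left to right, this step is an addition of the S-H bond of a single thiol molecule across a carbonyl oxide, computed in the gas phase. Go through it atom by atom with me. C3-S9 forms, O1-H9 forms and S9-H9 breaks, and C3-O6 drops to a single bond. You can trace it on the drawing: H9 moves from S9 to O1, and C3 takes S9 as a new neighbour. In the drawn product C3 stays in its ring and carries S9 and O6, O1 carries the former H9, and both formal charges are gone.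

Now turn to the calculation. Here the level is B3LYP-D3(BJ)/def2-SVP in the gas phase, energies are told in electronic energy and a barrier is measured from the complex of the two partners, save where something else is named. The bond orders are of Wiberg's kind, in the IAO basis.

Put your eye on C3-S9, O1-H9 and S9-H9: at 2% of the stretch of the path in which the bonds change, the electronic energy at B3LYP-D3(BJ)/def2-SVP in the gas phase is 1.1 kcal/mol above the complex of the two partners, with C3-S9 at 2.90 Å (bond order 0.09), O1-H9 at 1.76 Å (0.12), S9-H9 at 1.40 Å (0.85). Where does the transition state lie? The transition state is reached at 23% of the stretch of the path in which the bonds change. How high does it stand? In the calculation, the climb comes out as a 2.0 kcal/mol barrier at B3LYP-D3(BJ)/def2-SVP in the gas phase, in electronic energy, above the complex of the two partners. Beside it stands a 4.2 kcal/mol barrier at ωB97M-V/def2-TZVP//B3LYP-D3(BJ)/def2-SVP in the gas phase, in electronic energy, above the complex of the two partners. How far have the three bonds come there? Early or late is judged here by the bond orders: on average the three forming and breaking bonds have come 22% of their way at the transition state (early under 40%, late over 60%), which makes it early; the place on the way, in per cent of the stretch, is a second measure.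

Do O1-H9 and S9-H9 change together, or one after the other? Along the path O1-H9 and S9-H9 change together. The path has a single stage. Where does each bond reach half of its change? C3-S9 reaches half of its change at 37% of the stretch of the path in which the bonds change, O1-H9 reaches half of its change at 30% of that stretch, and S9-H9 reaches half of its change at 30% of that stretch.

Now read the same three bonds again, C3-S9, O1-H9 and S9-H9: at 98% of the stretch of the path in which the bonds change, the electronic energy at B3LYP-D3(BJ)/def2-SVP in the gas phase is 25.8 kcal/mol below the complex of the two partners, with C3-S9 at 1.96 Å (bond order 0.89), O1-H9 at 0.99 Å (0.78), S9-H9 at 2.20 Å (0.10). The path goes on beyond the point at 98% of that stretch: the energy there is still 7.7 kcal/mol above the minimum at the product end of the path. For the step as a whole, the calculation gives a reaction energy of -33.5 kcal/mol at B3LYP-D3(BJ)/def2-SVP in the gas phase, in electronic energy, between the minima at the two ends of the path.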